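The bonds that have to be made and broken are read from the atom labels of the reaction as drawn: `c1cc([CH:5]=[CH2:2])cs1.C[C:8](=[O:6])[O:3][OH:7]>>c1cc([C@@H:5]2[CH2:2][O:7]2)cs1.C[C:8]([OH:6])=[O:3]`. As drawn, from left to right, this step is an epoxidation of an alkene by a peracid (the Prilezhaev reaction). On the left stand the alkene `[CH2:2]=[CH:5]c1ccsc1`, a thiophene ring carrying a vinyl group, and the peracid `C[C:8](=[O:6])[O:3][OH:7]`, which is peracetic acid. The ring carbon that bears the vinyl group is separated from sulfur by one ring carbon on one side and by two on the other. In the vinyl group, C5 is the inner carbon, bonded to the ring and bearing one hydrogen, and C2 is the methylene end with two hydrogens; C2-C5 is the double bond. In the peracid, C8 carries a methyl group, the carbonyl oxygen O6 and the oxygen O3; O3 is bonded to O7, and O7 carries H7. The thiophene ring and the methyl group take no part in the bonds that change. Three bonds form and two break. O7 passes to the alkene: C2-O7 and C5-O7 form, while O7-O3 and O7-H7 break. H7 passes to O6, where H7-O6 forms. C2-C5 drops to a single bond. On the peracid side, O3-C8 rises to a double bond and C8-O6 drops to a single bond, so O3 is the carbonyl oxygen and O6 the hydroxyl oxygen of the acetic acid `CC(=O)O`. New in the other product, `c1cc([C@@H:5]2[CH2:2][O:7]2)cs1`, is a three-membered ring of C2, C5 and O7, in which C5 bears the thiophene ring and one hydrogen and is a stereocentre, and C2 bears two hydrogens. The geometries come from B3LYP-D3(BJ)/def2-SVP; the barriers, electronic energies in the gas phase, count from the separated molecules. This step's barrier is 11.8 kcal/mol at B3LYP-D3(BJ)/def2-SVP and 24.4 kcal/mol at ωB97M-V/def2-TZVP: it moves by +12.6 kcal/mol. For that change the class's median is +12.4 kcal/mol over 149 steps computed alike; eight of ten lie between +10.9 kcal/mol and +13.4 kcal/mol; this step lies inside that span. In eight of ten or more of these steps the class's median, added to the barrier at B3LYP-D3(BJ)/def2-SVP, gave the barrier at ωB97M-V/def2-TZVP to within 1.5 kcal/mol: on a next step of the class computed alike allow for that much. For this step the sum is 24.2 kcal/mol and the barrier at ωB97M-V/def2-TZVP 24.4 kcal/mol: 0.2 kcal/mol apart, within the allowance.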